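Which bonds change in this boron compound, and what becomes of its barrier from one calculation to another?

Good question. Start with the groups on and beside the reacting atoms, which can be read straight off the drawing: `C[B:2](C)[CH2:7]/[CH:4]=[CH:6]/C(F)(F)F>>C[B:2](C)[C@H:6](C(F)(F)F)[CH:4]=[CH2:7]`. As drawn, from left to right, this step is a 1,3-borotropic shift of an allylboron compound.

In the reactant, B2 carries two methyl groups and the methylene carbon C7, so boron has three carbon neighbours. C7 bears two hydrogens and is joined to C4. C4 bears one hydrogen and is joined by a double bond to C6. C6 bears one hydrogen and the trifluoromethyl group. The reacting atoms are therefore B2 and the chain of three carbons C7, C4 and C6, with boron attached at the methylene end and the trifluoromethyl group at the opposite end.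

Now go through the changes. The bond B2-C6 forms and the bond B2-C7 breaks, so boron exchanges one end of the chain for the other. In the same step, C7-C4 rises to a double bond and C4-C6 drops to a single bond. The two methyl groups stay on B2, and the trifluoromethyl group stays on C6. Nothing enters or leaves, so reactant and product are isomers.

What is new in the product is a vinyl group made of C4 and C7, with C7 as a bare methylene end, and a stereocentre at C6, which bears boron, hydrogen, the trifluoromethyl group and that vinyl group.

On geometries from B3LYP-D3(BJ)/def2-SVP throughout: electronic energies in the gas phase, with barriers from the reactant at its lowest located minimum. Between M06-2X/def2-TZVP and ωB97M-V/def2-TZVP this step's barrier moves by +1.6 kcal/mol: from 11.6 kcal/mol to 13.2 kcal/mol. Eight of ten of the 49 steps of its class computed alike show a move between +1.3 kcal/mol and +1.7 kcal/mol, with a median of +1.6 kcal/mol: this step lies inside that span. In eight of ten or more of these steps the class's median, added to the barrier at M06-2X/def2-TZVP, gave the barrier at ωB97M-V/def2-TZVP to within 0.3 kcal/mol: on a next step of the class computed alike allow for that much. On this step itself 11.6 kcal/mol with the median added gives 13.2 kcal/mol, 0.0 kcal/mol from the 13.2 kcal/mol at ωB97M-V/def2-TZVP: within that allowance; with nothing added the two barriers lie 1.6 kcal/mol apart; this step is itself among the 49 steps counted.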